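In `C[N+:4](C)([CH2:5][CH3:8])[CH-:1][c:6]1cccc(C#N)c1>>[CH2:8]=[CH2:5].C[N:4](C)[CH2:1][c:6]1cccc(C#N)c1`, you have three bonds to deal with: H8-C1 forms, and H8-C8 and C5-N4 break. As drawn, from left to right, this step is an alpha',beta elimination of a free ammonium ylide over five centres, the ylide carbon taking the beta hydrogen, giving an alkene and a tertiary amine.

What are you looking at on the left? `[CH3:8][CH2:5][N+:4](C)(C)[CH-:1][c:6]1cccc(C#N)c1` is one neutral molecule with two formal charges: N4 bears the positive charge, C1 bears the negative one, and the two atoms are bonded to each other. N4 carries four carbons: two methyl groups, C1 and C5. C1 carries one hydrogen and C6, an atom of a benzene ring with a cyano group meta to it. C5 and C8 make up the ethyl group on N4, with C5 the methylene carbon and C8 the methyl carbon, and H8 is one of the three hydrogens on C8.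

And on the right? You have two separate molecules. `[CH2:8]=[CH2:5]` is ethene, made of C8 and C5, each with two hydrogens. C8-C5 rises to a double bond. `C[N:4](C)[CH2:1][c:6]1cccc(C#N)c1` is the amine, in which N4 is neutral and bears its two methyl groups and C1. Where does H8 end up? It passes from C8 to C1, and C1, now uncharged, is a methylene carbon with two hydrogens, linking N4 to C6.

The geometries come from B3LYP-D3(BJ)/def2-SVP and stay the same at both levels; by reaction energy is meant the difference between the separate, relaxed molecules of the two sides; the energies are electronic, in the gas phase. This step's reaction energy is -31.0 kcal/mol at B3LYP/def2-SVP and -23.1 kcal/mol at B3LYP-D3(BJ)/def2-SVP; the shift is +7.9 kcal/mol. In this class, with 34 steps counted, the median shift is +7.7 kcal/mol and eight of ten fall between +6.8 kcal/mol and +7.9 kcal/mol; this step is among those counted and lies at the upper end of that span. For a further step in this class, the class's rule gives its reaction energy at B3LYP-D3(BJ)/def2-SVP as the one at B3LYP/def2-SVP plus 7.7 kcal/mol, with a margin of 0.9 kcal/mol, as far as that span reaches from the median; such a margin covers the move from one level to the other and says nothing of the error left at the second. Applied to this step, the rule turns -31.0 kcal/mol into -23.3 kcal/mol (plus 7.7 kcal/mol), where B3LYP-D3(BJ)/def2-SVP gives -23.1 kcal/mol; the difference, 0.2 kcal/mol, is inside the margin.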